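`CC[C:5]#[N+:4][CH-:3]/[C:7](C)=[N:1]/c1cccc(C#N)c1`

A: An ethyl group sits on C5, and C5 is triply bonded to N4, which bears a formal plus charge. Next to N4 stands C3, a carbon with one hydrogen and a formal minus charge. C3 is bonded to C7, which carries a methyl group and a double bond to N1, and N1 carries a benzene ring with a cyano group. The step as drawn is `CC[C:5]#[N+:4][CH-:3]/[C:7](C)=[N:1]/c1cccc(C#N)c1>>CC[c:5]1[n:4][cH:3][c:7](C)[n:1]1-c1cccc(C#N)c1`.
B: So C5 at one end of the open chain meets N1 at the other?
A: Yes, C5-N1 is the new bond. The product has a five-membered ring of three carbons and two nitrogens. With the bonds of that ring drawn as localised, C3-C7 rises to a double bond, C5-N4 drops from a triple to a double bond and C7-N1 drops to a single bond.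
The step drawn here, read from left to right, is a ring closure of a C-imidoyl nitrile ylide to an imidazole.
B: How high is the barrier on the way there? How far does that number move from one kind of energy to the next? And from which point does the count start?
A: To fix terms, what follows is electronic energy at ωB97M-V/def2-TZVP on geometries from B3LYP-D3(BJ)/def2-SVP in the gas phase, with each barrier counted from the reactant at its lowest located minimum, wherever nothing else is named. The step has a 0.8 kcal/mol barrier above the reactant at its lowest located minimum, in electronic energy at ωB97M-V/def2-TZVP//B3LYP-D3(BJ)/def2-SVP in the gas phase.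
B: Add the zero-point energy. Where does the barrier stand?
A: The calculation places it as a 0.6 kcal/mol barrier above the reactant at its lowest located minimum, in electronic energy with zero-point energy at ωB97M-V/def2-TZVP//B3LYP-D3(BJ)/def2-SVP in the gas phase.
B: And enthalpy?
A: Next comes a 0.1 kcal/mol barrier above the reactant at its lowest located minimum, in enthalpy at ωB97M-V/def2-TZVP//B3LYP-D3(BJ)/def2-SVP in the gas phase.
B: Free energy?
A: Here the step has a 2.0 kcal/mol barrier above the reactant at its lowest located minimum, in free energy (harmonic, 1 atm) at ωB97M-V/def2-TZVP//B3LYP-D3(BJ)/def2-SVP in the gas phase.
B: What becomes of the soft vibrations?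
A: The treatment of low modes after Grimme places the entropy of each vibration between that of a harmonic oscillator and that of a free rotor, closer to the rotor the softer the vibration, while zero-point energy and enthalpy stay harmonic. That treatment gives a 1.4 kcal/mol barrier above the reactant at its lowest located minimum, in free energy (low modes after Grimme, 1 atm) at ωB97M-V/def2-TZVP//B3LYP-D3(BJ)/def2-SVP in the gas phase.
B: And the other standard state?
A: With harmonic modes, the step shows a 2.0 kcal/mol barrier above the reactant at its lowest located minimum, in free energy (harmonic, 1 M) at ωB97M-V/def2-TZVP//B3LYP-D3(BJ)/def2-SVP in the gas phase. With low modes after Grimme, it shows a 1.4 kcal/mol barrier above the reactant at its lowest located minimum, in free energy (low modes after Grimme, 1 M) at ωB97M-V/def2-TZVP//B3LYP-D3(BJ)/def2-SVP in the gas phase.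
B: One molecule stands on the left of the arrow. From where else can its barrier be counted?
A: The minimum at the reactant end of the path is a starting point of its own, and counted from there the step has a 0.8 kcal/mol barrier above the minimum at the reactant end of the path, in electronic energy at ωB97M-V/def2-TZVP//B3LYP-D3(BJ)/def2-SVP in the gas phase.
B: Where does the step lead?
A: The ring closure has a reaction energy that comes to -60.9 kcal/mol between the minima at the two ends of the path, in electronic energy at ωB97M-V/def2-TZVP//B3LYP-D3(BJ)/def2-SVP in the gas phase.
B: And at the level of the geometries?
A: The step shows a reaction energy that comes to -53.6 kcal/mol between the minima at the two ends of the path, in electronic energy at B3LYP-D3(BJ)/def2-SVP in the gas phase.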